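Read from the structures as drawn, the diazo compound `CC(=O)[CH:9]=[N+:7]=[N-:4]` carries one hydrogen and an acetyl group on its carbon C9, and the thiocarbonyl compound `CC[C:1](C)=[S:8]` carries a methyl and an ethyl group on C1, which is doubly bonded to sulfur S8. The whole step is drawn as `CC(=O)[CH:9]=[N+:7]=[N-:4].CC[C:1](C)=[S:8]>>CC[C@@:1]1(C)[N:4]=[N:7][C@@H:9](C(C)=O)[S:8]1`. The step drawn here, read from left to right, is a 1,3-dipolar cycloaddition of a diazo compound to a thiocarbonyl group.

In the diazo compound, C9 is doubly bonded to N7, which bears a formal positive charge, and N7 is doubly bonded to the terminal nitrogen N4, which bears a formal negative charge. The right-hand side holds one neutral molecule, `CC[C@@:1]1(C)[N:4]=[N:7][C@@H:9](C(C)=O)[S:8]1`, built around a ring of five atoms: C1, N4, N7, C9 and S8. Two bonds are new on the product side: C9-S8 joins the diazo carbon to sulfur, and N4-C1 joins the terminal nitrogen to the former thiocarbonyl carbon. C9-N7 drops to a single bond, and S8-C1 drops to a single bond. In the ring, N4 and N7 are joined by a double bond and carry no formal charge. C1 and C9 each bear four different substituents in the product, and each is drawn with a defined configuration.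

Only the level of the energy changes: the geometries are those of B3LYP-D3(BJ)/def2-SVP; the comparison is of electronic energies in the gas phase; reaction energies are differences between the separate, relaxed molecules of the two sides. The reaction energy of this step is -12.4 kcal/mol at B3LYP/def2-SVP, -21.4 kcal/mol at B3LYP-D3(BJ)/def2-SVP; that is a shift of -9.0 kcal/mol. For this class (71 counted steps), the shift has its median at -8.1 kcal/mol; -9.5 kcal/mol to -6.2 kcal/mol holds eight of ten; this step, one of those counted, lies inside that span. As to a further step of the class, the reaction energy at B3LYP-D3(BJ)/def2-SVP is estimated as the one at B3LYP/def2-SVP less 8.1 kcal/mol; the margin is 1.9 kcal/mol, as far as that span reaches from the median; it is the shift's spread that the margin measures: how near either level comes to the true value is another matter. On this step: -12.4 kcal/mol less 8.1 kcal/mol gives -20.5 kcal/mol, where B3LYP-D3(BJ)/def2-SVP gives -21.4 kcal/mol; 0.9 kcal/mol apart, inside the margin.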